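A: The bonds to make and break in `CC(C)O[CH2:7][C:3][Cl:6]>>CC(C)O/[CH:7]=[CH:3]/[Cl:6]` are plain: H7-C3 forms, H7-C7 breaks.
As drawn, from left to right, this step is a 1,2-shift of hydrogen in a singlet carbene.

B: What else can be read from the drawing?

A: C7 carries the isopropoxy oxygen, C3 carries the chlorine, and C7-C3 rises to a double bond. On the left C3 is bonded to C7 and to the chlorine alone; on the right it also holds H7.

B: One hydrogen moves between neighbouring carbons, then. How high is the saddle point on that move? Is "the barrier" one number or several? How far does it shift with the kind of energy, with the level, with the medium?

A: Start with the convention. Unless something else is named, an energy here is an electronic energy at ωB97M-V/def2-TZVP on geometries from B3LYP-D3(BJ)/def2-SVP in the gas phase, and a barrier is counted from the reactant at its lowest located minimum. The calculation gives a barrier in electronic energy above the reactant at its lowest located minimum at ωB97M-V/def2-TZVP//B3LYP-D3(BJ)/def2-SVP in the gas phase that comes to 5.0 kcal/mol.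

B: That is the bare electronic energy. And with zero-point energy?

A: Next comes a barrier in electronic energy with zero-point energy above the reactant at its lowest located minimum at ωB97M-V/def2-TZVP//B3LYP-D3(BJ)/def2-SVP in the gas phase that comes to 3.4 kcal/mol.

B: Enthalpy?

A: This saddle point carries a barrier in enthalpy above the reactant at its lowest located minimum at ωB97M-V/def2-TZVP//B3LYP-D3(BJ)/def2-SVP in the gas phase that comes to 3.2 kcal/mol.

B: And free energy, with every vibration kept harmonic?

A: Here the step shows a barrier in free energy (harmonic, 1 atm) above the reactant at its lowest located minimum at ωB97M-V/def2-TZVP//B3LYP-D3(BJ)/def2-SVP in the gas phase that comes to 3.6 kcal/mol.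

B: What happens to the soft vibrations in the other treatment?

A: The treatment after Grimme places each vibration's entropy between that of a harmonic oscillator and that of a free rotor, closer to the rotor the softer the vibration, while zero-point energy and enthalpy stay harmonic. The step then has a barrier in free energy (low modes after Grimme, 1 atm) above the reactant at its lowest located minimum at ωB97M-V/def2-TZVP//B3LYP-D3(BJ)/def2-SVP in the gas phase that comes to 3.4 kcal/mol.

B: One switch remains, the standard state. Which values does that bring?

A: The harmonic route arrives at a barrier in free energy (harmonic, 1 M) above the reactant at its lowest located minimum at ωB97M-V/def2-TZVP//B3LYP-D3(BJ)/def2-SVP in the gas phase that comes to 3.6 kcal/mol. The route with Grimme's low modes arrives at a barrier in free energy (low modes after Grimme, 1 M) above the reactant at its lowest located minimum at ωB97M-V/def2-TZVP//B3LYP-D3(BJ)/def2-SVP in the gas phase that comes to 3.4 kcal/mol.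

B: Now keep the geometries and change the method. What then?

A: With the saddle point and the minima on both sides kept as optimised at B3LYP-D3(BJ)/def2-SVP, the barrier in electronic energy above the reactant at its lowest located minimum in the gas phase comes to 5.7 kcal/mol at B3LYP-D3(BJ)/def2-SVP, 4.0 kcal/mol at PBE0-D3(BJ)/def2-SVP, 5.0 kcal/mol at ωB97X-D/def2-TZVP and 5.0 kcal/mol at ωB97M-V/def2-TZVP.

B: And each shift against the level that made the geometries?

A: In electronic energy in the gas phase, the change from B3LYP-D3(BJ)/def2-SVP to PBE0-D3(BJ)/def2-SVP//B3LYP-D3(BJ)/def2-SVP lowers the barrier, counted from the reactant at its lowest located minimum, by 1.7 kcal/mol. Beside it, in electronic energy in the gas phase, the change from B3LYP-D3(BJ)/def2-SVP to ωB97X-D/def2-TZVP//B3LYP-D3(BJ)/def2-SVP moves the barrier, counted from the reactant at its lowest located minimum, by 0.7 kcal/mol, which counts as about the same.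

B: Last, a continuum around the molecule. Acetonitrile?

A: Going from the gas phase to a conductor-like polarizable continuum model of acetonitrile at B3LYP-D3(BJ)/def2-SVP, in electronic energy, moves the barrier, counted from the reactant at its lowest located minimum, by 0.2 kcal/mol, which counts as about the same. Beside that, going from the gas phase to the SMD (solvation model based on density) continuum model of acetonitrile at B3LYP-D3(BJ)/def2-SVP, in electronic energy, moves the barrier, counted from the reactant at its lowest located minimum, by 0.4 kcal/mol, which counts as about the same.

B: Toluene?

A: Going from the gas phase to a conductor-like polarizable continuum model of toluene at B3LYP-D3(BJ)/def2-SVP, in electronic energy, moves the barrier, counted from the reactant at its lowest located minimum, by 0.2 kcal/mol, which counts as about the same. Beside that, going from the gas phase to the SMD (solvation model based on density) continuum model of toluene at B3LYP-D3(BJ)/def2-SVP, in electronic energy, moves the barrier, counted from the reactant at its lowest located minimum, by 0.5 kcal/mol, which counts as about the same.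

B: Where does the step lead?

A: The step ends with a reaction energy in electronic energy between the minima at the two ends of the path at ωB97M-V/def2-TZVP//B3LYP-D3(BJ)/def2-SVP in the gas phase that comes to -60.2 kcal/mol.

B: The path also shows a reaction energy in electronic energy between the minima at the two ends of the path at B3LYP-D3(BJ)/def2-SVP in the gas phase that comes to -64.5 kcal/mol.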